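`C1CC([N+:9]([CH-:3][CH:4]=[CH2:1])=[CH2:8])C1`

Which bonds have to be made and broken between C8, N9, C3, C4 and C1 in `C1CC([N+:9]([CH-:3][CH:4]=[CH2:1])=[CH2:8])C1>>C1CC([N:9]2[CH:3]=[CH:4][CH2:1][CH2:8]2)C1`?

As drawn, from left to right, this step is a 1,5-electrocyclisation of a C-vinyl azomethine ylide.

Start with the left side, and you find an open chain of five atoms running C1, C4, C3, N9, C8. A double bond stands at each end of it, C4-C1 at one end and N9-C8 at the other. N9 carries a formal plus charge, and C3 carries a formal minus charge. A cyclobutyl group sits on N9. C1 and C8 are the two methylene ends, each with two hydrogens.

What is new on the right? C8-C1 forms, and it is the one new bond between two atoms that were apart. What is gone? Double-bond character: N9-C8 drops to a single bond, and C4-C1 drops to a single bond. C3-C4 rises to a double bond. The molecule on the right holds a five-membered ring. Both formal charges are gone, and this molecule is neutral.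

Both reaction energies are differences between the reactant and the product, each at its lowest located minimum, product side less reactant side; everything here is at B3LYP-D3(BJ)/def2-SVP in the gas phase, the geometries and harmonic frequencies too; in this class one molecule becomes another.

The electronic reaction energy of this step, -37.4 kcal/mol, becomes -35.6 kcal/mol with zero-point energy: the correction amounts to +1.8 kcal/mol.

Zero-point energy is what vibrations hold even at absolute zero; the number of molecules stays the same, so no free motion is traded for vibration: the correction comes from vibrations that have grown stiffer or softer.

Across all classes, over 14,077 computed steps in which one molecule becomes another (none larger than 26 non-hydrogen atoms), the middle one of the corrections is 0.0 kcal/mol; four in five stay between -0.9 kcal/mol and +1.8 kcal/mol; where no class is known, nothing is added to the electronic reaction energy; keep a margin of 1.8 kcal/mol.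

In this one class 124 steps are counted: median correction +2.1 kcal/mol, four fifths of them between +1.8 kcal/mol and +2.5 kcal/mol; this step's own correction lies at the lower end of that range.

For a further step of the class: add 2.1 kcal/mol to its electronic reaction energy to obtain the one with zero-point energy; margin 0.4 kcal/mol, that range's farthest reach from its median; it is the correction's spread that the margin measures: how accurate the reaction energy is at this level is another matter.

Worked on this step, the rule by the count of molecules keeps -37.4 kcal/mol; computed: -35.6 kcal/mol; 1.8 kcal/mol apart, inside the count's margin of 1.8 kcal/mol.

By the class's rule the estimate is -37.4 kcal/mol plus 2.1 kcal/mol, or -35.3 kcal/mol: a gap of 0.3 kcal/mol to the computed -35.6 kcal/mol, inside that rule's margin of 0.4 kcal/mol; here the class's rule comes nearer.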